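`O=C([CH:4]=[O:3])[CH:1]([C:5](=O)O)[NH2:9]`

The bonds of this step change within a ring of six reacting atoms at the saddle point, C1, C5, C4, O3, H9 and N9, and the reaction as drawn is `O=C([CH:4]=[O:3])[CH:1]([C:5](=O)O)[NH2:9]>>[H]/[N:9]=[CH:1]/C(=O)[CH:4]([OH:3])[C:5](=O)O`. The bonds that change in this step: a carbon-carbon bond forms, a hydrogen-oxygen bond forms, a carbon-carbon bond breaks, a hydrogen-nitrogen bond breaks, a carbon-nitrogen single bond becomes a double bond and a carbon-oxygen double bond becomes a single bond; the members of its class, steps that start from one molecule, drawn from a public data set and recomputed here, share this pattern. The sorting looks at the changing bonds and at which of them share an atom, at nothing beyond in the molecule; the members hold up to 10 non-hydrogen atoms. The reactant is an open chain of four carbons. C5 is the carbon of a carboxylic acid group and stands on C1. C1 also bears the amino group, through N9, and one hydrogen, and its remaining bond goes to a ketone carbon. That ketone carbon carries no label and is joined on its other side to C4, the carbon of an aldehyde group, which bears one hydrogen and a double bond to O3. The ketone and aldehyde carbonyl groups stand on adjacent carbons. H9 is one of the two hydrogens on N9. C1-C5 breaks, and the new bond C5-C4 forms. N9-H9 breaks, and the new bond O3-H9 forms. C4-O3 drops to a single bond, and C1-N9 rises to a double bond. The product is an imine: N9 now bears one hydrogen and a double bond to C1, and C4 now bears a hydroxyl group and the carboxylic acid group. The two barriers told here count from the minimum at the reactant end of the path; in this class one molecule passes through the saddle point; all at B3LYP-D3(BJ)/def2-SVP, geometries and harmonic frequencies too, as an ideal gas at 298.15 K and 1 atm. To reach a free energy of activation the electronic barrier is corrected for zero-point energy, for thermal enthalpy and, through minus the temperature times its change, for entropy. This step's barrier: 48.5 kcal/mol in electronic energy, 46.8 kcal/mol in free energy; the correction is -1.7 kcal/mol. -2.5 kcal/mol is the median correction over 53 of the class's steps, and -3.8 kcal/mol to -1.2 kcal/mol holds four in five of them; the step told here lies inside that range. With only the electronic barrier of a further step in hand: take off 2.5 kcal/mol, keep 1.3 kcal/mol as margin; at least four of five counted steps lay inside. 48.5 kcal/mol less 2.5 kcal/mol leaves 46.0 kcal/mol; computed: 46.8 kcal/mol; the gap, 0.8 kcal/mol, lies inside the margin. This step's electronic barrier is better taken from ωB97M-V/def2-TZVP, which on the same geometries gives 55.5 kcal/mol.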